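The bonds that have to be made and broken are read off the labelled reaction `C[C:4](=[O:7])[CH:1]=[C:3]=[O:6].C1CC1[C:10]#[CH:8]>>C[c:4]1[o:7][cH:8][c:10](C2CC2)[c:3](=[O:6])[cH:1]1`. As drawn, from left to right, this step is a [4+2] cycloaddition of an alpha-oxoketene with an alkyne to a 4H-pyran-4-one. On the left stands the alpha-oxoketene, a chain in which a methyl group sits on the ketone carbon C4, which carries O7 and is joined to C1; C1 bears one hydrogen and is double-bonded to the ketene carbon C3, which ends in O6. Beside it stands the alkyne, with the triple bond C8-C10, one hydrogen on C8 and a cyclopropyl group on C10. On the right stands a single molecule. It contains a six-membered ring of five carbons and one oxygen. O7-C8 is a new bond, and C3-C10 is a new bond. No pair of atoms bonded on the left stands apart on the right. As drawn, O7-C4 drops to a single bond, C1-C3 drops to a single bond, C4-C1 rises to a double bond, and C8-C10 goes from triple to double. O7 is now the ring oxygen. C3 has three neighbours on the right: C1, O6 and C10. C8 is bonded to O7, C10 and its hydrogen. Each reaction energy is taken between the separate, relaxed molecules of the two sides; the two levels differ in how the energy is computed, not in the structures: the geometries are those of B3LYP-D3(BJ)/def2-SVP; the comparison is of electronic energies in the gas phase. This step's reaction energy reads -56.0 kcal/mol at B3LYP/def2-SVP and -62.6 kcal/mol at B3LYP-D3(BJ)/def2-SVP, a shift of -6.6 kcal/mol. For this class (277 counted steps), the shift has a median of -6.0 kcal/mol, eight of ten from -7.2 kcal/mol to -4.8 kcal/mol; this step is among those counted and lies inside that span. For a further step in this class, the class's rule gives that step's reaction energy at B3LYP-D3(BJ)/def2-SVP as the one at B3LYP/def2-SVP less 6.0 kcal/mol, allowing 1.2 kcal/mol, that span's farthest reach from its median; the margin is on the shift between the two levels alone, not on how accurate either level is. Worked on this step, -56.0 kcal/mol less 6.0 kcal/mol makes -62.0 kcal/mol; the value computed at B3LYP-D3(BJ)/def2-SVP is -62.6 kcal/mol, a gap of 0.6 kcal/mol, inside the margin.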